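`O=[C:1]1[CH2:2][C@@H:4](c2cccc(Cl)c2)[O:8]1>>O=[C:1]=[CH2:2].Clc1cccc([CH:4]=[O:8])c1`

`CCC[C@H:4]1[CH2:2][C:1](=O)[O:8]1>>CCC[CH:4]=[O:8].O=[C:1]=[CH2:2]`

The two reactions shown share their class: either one, taken from left to right as drawn, is a [2+2] cycloreversion of a beta-lactone to a ketene and a carbonyl compound.

The same four-membered ring stands on the left-hand side of the 3-chlorophenyl member and of the propyl member: each starts from a single beta-lactone molecule. Going round the ring, C1 carries the carbonyl oxygen and is joined to C2, a methylene carbon; C2 is joined to C4, C4 to O8, and O8 closes back onto C1. C4 also carries one hydrogen and the group that varies.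

The right-hand side of each member holds two separate molecules. One is ketene in both members, made up of C2, C1 and the carbonyl oxygen. The other is an aldehyde, with C4 as its carbonyl carbon and O8 as its oxygen. On the way across the arrow, C2-C4 breaks and O8-C1 breaks. C2-C1 rises to a double bond, and C4-O8 rises to a double bond.

The one group changed is the group on C4: 3-chlorophenyl in the 3-chlorophenyl member, propyl in the propyl member. On the left-hand side it sits directly on C4, an atom whose bonds change, and on the right-hand side it sits directly on that same atom, now the aldehyde carbon. The chlorine stands further off, at the meta position of the benzene ring.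

Right-hand side less left-hand side, taken between the separate, relaxed molecules of the two sides: that is either member's reaction energy; neither the kind of energy nor the medium changes: each number is an electronic reaction energy in the gas phase; the same structures, those optimised at B3LYP-D3(BJ)/def2-SVP, are used at both levels; reaction energies are ranked with their signs, the more negative being the lower, and not ranked at 1.0 kcal/mol or less apart.

At B3LYP-D3(BJ)/def2-SVP the 3-chlorophenyl member shows a reaction energy of 26.8 kcal/mol, the propyl member one of 30.9 kcal/mol; the 3-chlorophenyl member's reaction energy is the lower of the two, by 4.1 kcal/mol.

The reaction energies at ωB97M-V/def2-TZVP are 28.4 kcal/mol (the 3-chlorophenyl member) and 31.5 kcal/mol (the propyl member): a difference of 3.1 kcal/mol, and the 3-chlorophenyl member lies lower.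

The propyl member's reaction energy less the 3-chlorophenyl member's equals the energy of an exchange on paper, in which the propyl member's reaction runs forwards and the 3-chlorophenyl member's backwards.

The shifts from B3LYP-D3(BJ)/def2-SVP to ωB97M-V/def2-TZVP are +1.6 kcal/mol (the 3-chlorophenyl member) and +0.6 kcal/mol (the propyl member): the difference goes from +4.1 kcal/mol to +3.1 kcal/mol, a change of 1.0 kcal/mol.

In this class, where 170 pairs of 138 reactions are counted, the median shift of a reaction energy is 1.0 kcal/mol in size, the median change of a difference 0.8 kcal/mol; eight in ten differences change by 1.4 kcal/mol or less; of 136 pairs with a lower member at B3LYP-D3(BJ)/def2-SVP, that member is still the lower at ωB97M-V/def2-TZVP in 126, the other one in none, and the call is too close in 10; this pair is part of that count.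

If the pair is a new one of this class, estimate the difference at ωB97M-V/def2-TZVP by the one at B3LYP-D3(BJ)/def2-SVP; eight times out of ten the two lie within 1.4 kcal/mol; in 126 of the 136 ranked pairs the lower member stays the same; one reaction energy alone shifts by 1.0 kcal/mol in the median, more than the 0.8 kcal/mol of a difference but short of double; the counts compare one setting with the other and give no verdict on either level.

The rule, applied to this pair, misses by 1.0 kcal/mol, within the 1.4 kcal/mol allowed; the 3-chlorophenyl member stays the lower member, at B3LYP-D3(BJ)/def2-SVP and at ωB97M-V/def2-TZVP.

How often such an estimate holds was counted on some computed cases of the class; for further cases it may hold less often.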